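Note to self on one splitting step. In `[H]/N=[CH:6]/[C:5](C)=[C:2](/N)[NH:7]C`, C5 carries a methyl group and is joined to C6, the carbon of a carbon-nitrogen double bond whose nitrogen bears a hydrogen. C2 carries an amino group and N7, and N7 has a methyl group of its own. C2 and C5 are doubly bonded as drawn. The whole step as drawn is `[H]/N=[CH:6]/[C:5](C)=[C:2](/N)[NH:7]C>>[H]/N=[CH:6]/[NH:7]C.C[C:5]#[C:2]N`.

Reading across the arrow: N7-C6 forms, while C5-C6 and N7-C2 break, so the methylamino nitrogen moves from C2 to C6 and the molecule comes apart into two molecules. One bond forms and two break. In the second product, C2-C5 is a triple bond. At the saddle point the reacting atoms form a ring of four atoms: N7, C6, C5 and C2.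

The saddle point and the minima on both sides were optimised at B3LYP-D3(BJ)/def2-SVP, and every other level here is a single point on those geometries. How high is the barrier of this step? How far does that number differ from level to level, and in which direction? What separates the two ends of the path?

One convention for these notes: unless something else is named, an energy here is an electronic energy at B3LYP-D3(BJ)/def2-SVP in the gas phase, and a barrier is counted from the minimum at the reactant end of the path.

Shifts come next. Start with the level that keeps the basis set. Going from B3LYP-D3(BJ)/def2-SVP to B3LYP/def2-SVP//B3LYP-D3(BJ)/def2-SVP, in electronic energy in the gas phase, moves the barrier, counted from the minimum at the reactant end of the path, by 0.6 kcal/mol, which counts as about the same. Then take the level with another functional and another basis set. Going from B3LYP-D3(BJ)/def2-SVP to ωB97M-V/def2-TZVP//B3LYP-D3(BJ)/def2-SVP, in electronic energy in the gas phase, lowers the barrier, counted from the minimum at the reactant end of the path, by 2.4 kcal/mol.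

Now the barriers themselves, in the same order of levels. On the geometries optimised at B3LYP-D3(BJ)/def2-SVP, the saddle point's and those of the minima on both sides, the barrier in electronic energy above the minimum at the reactant end of the path in the gas phase comes to 98.6 kcal/mol at B3LYP-D3(BJ)/def2-SVP, 98.0 kcal/mol at B3LYP/def2-SVP and 96.2 kcal/mol at ωB97M-V/def2-TZVP.

Now the two ends of the path, level by level. The calculation has a reaction energy in electronic energy between the minima at the two ends of the path at B3LYP-D3(BJ)/def2-SVP in the gas phase that comes to 47.0 kcal/mol. Next comes a reaction energy in electronic energy between the minima at the two ends of the path at B3LYP/def2-SVP//B3LYP-D3(BJ)/def2-SVP in the gas phase that comes to 44.2 kcal/mol. The third entry in these notes is a reaction energy in electronic energy between the minima at the two ends of the path at ωB97M-V/def2-TZVP//B3LYP-D3(BJ)/def2-SVP in the gas phase that comes to 42.4 kcal/mol.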